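Start with the drawing: `Br[C:8]([CH:9]=[CH2:1])=[CH2:5].c1ccc(CC[CH:6]=[O:3])cc1>>Br[C:8]1=[CH:9][CH2:1][C@@H:6](CCc2ccccc2)[O:3][CH2:5]1`. The diene `[CH2:1]=[CH:9][C:8](=[CH2:5])Br` is common to both reactions and carries its bromine on C8. In the aldehyde `[O:3]=[CH:6]CCc1ccccc1` the carbonyl carbon C6 bears a methylene, and that methylene bears a benzyl group. In the aldehyde `[O:3]=[CH:6]CC(F)F` the same methylene bears a difluoromethyl group. Two bonds form, C1-C6 and C5-O3, and the product has a six-membered ring containing the oxygen O3. C6-O3, C1-C9 and C5-C8 drop to single bonds, and C9-C8 rises to a double bond. The group that was changed is therefore one methylene away from C6, and none of its atoms gains a bond.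

The forecaster judged that the barrier would depend mainly on how electrophilic C6 is. It expected the benzyl chain to stay close to neutral at the carbonyl. The forecaster reasoned that the two fluorines would pull electron density through the methylene and make C6 a better acceptor. The phenyl ring could offer at most a weak contact with the diene, and the forecaster judged that contact to count for less. It expected the difluoromethyl member to have the lower barrier, and that methylene was thought to keep the gap small.

Energies are given in electronic energy at ωB97M-V/def2-TZVP//B3LYP-D3(BJ)/def2-SVP in the gas phase and a barrier is counted from the separated molecules, unless something else is named. The blind forecast that the difluoromethyl member would have the lower barrier holds: the barrier in electronic energy above the separated molecules at ωB97M-V/def2-TZVP//B3LYP-D3(BJ)/def2-SVP in the gas phase for the benzyl member, 28.2 kcal/mol, is higher than that for the difluoromethyl member, 24.8 kcal/mol. As for the size of the difference, the blind forecast of 1.5 kcal/mol for the gap by which the difluoromethyl member would lie below the other, both barriers taken in electronic energy above the separated molecules at ωB97M-V/def2-TZVP//B3LYP-D3(BJ)/def2-SVP in the gas phase, came out 1.9 kcal/mol too small, which counts as a hit. Side by side, the barrier in electronic energy above the separated molecules at ωB97M-V/def2-TZVP//B3LYP-D3(BJ)/def2-SVP in the gas phase of the difluoromethyl member lies 3.4 kcal/mol below that of the benzyl member.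

Now the transition state of each member. By bond order is meant the Wiberg bond order in the IAO basis, at B3LYP-D3(BJ)/def2-SVP. The changed chain hangs on C6. The bonds to ask about are C1-C6 and then C5-O3. The two members are about the same in the mean share of their change in bond order that the two forming bonds have made, the share of its change in bond order that C1-C6 has made and the share of its change in bond order that C5-O3 has made, all at the transition state. On the position along the path, the transition state is central in both members. Turning to how evenly the two new bonds change, the synchronicity at the transition state of the difluoromethyl member, 0.89, is smaller than that at the transition state of the benzyl member, 0.95.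

Then the end of the step, with the ring closed in each member. Here the reaction energy in electronic energy between the separate, relaxed molecules of the two sides at ωB97M-V/def2-TZVP//B3LYP-D3(BJ)/def2-SVP in the gas phase for the benzyl member, -29.7 kcal/mol, is higher than that for the difluoromethyl member, -31.2 kcal/mol. Last comes the pair of barriers from the geometry optimisation, where the barrier in electronic energy above the separated molecules at B3LYP-D3(BJ)/def2-SVP in the gas phase for the difluoromethyl member, 19.6 kcal/mol, is lower than that for the benzyl member, 22.2 kcal/mol.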